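I start at the reactant end, with every bond still as drawn. The molecule is `[H]/N=[C:9]1\[CH:6]=[N:3][N:8]1C`. I read the ring atom by atom. N8 carries the methyl group and is joined to N3 and to C9. N3 is doubly bonded to C6. C6 is joined to C9. C9 carries the imine nitrogen outside the ring. That makes a ring of four atoms: N8, N3, C6, C9.

Now the other end, `C/[N:8]=[N:3]/[CH:6]=[C:9]=N`. The ring is gone and I have an open chain. I compare bond by bond. N8-C9 breaks. C6-C9 rises to a double bond. C6-N3 drops to a single bond. N3-N8 rises to a double bond. One bond is cut and three change their order around what was the ring. The reacting atoms are the four ring atoms themselves.

I write down my questions. How long is N8-C9 at the top of the path? Where on the path does the top lie? How high is it? And how much of N8-C9 is left near the end of the stretch?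

I need conventions to go on. On bonding, the bond orders are of Wiberg's kind, in the IAO basis. On energies, energies are given in electronic energy at B3LYP-D3(BJ)/def2-SVP in the gas phase, unless something else is named, and a barrier is counted from the minimum at the reactant end of the path.

I follow the breaking bond, the one change that opens the ring. I ask where its own midpoint lies. The calculation gives a clear mark: N8-C9 is half changed at 49% of the stretch of the path in which the bonds change.

Next I want the top. I watch the distance from N8 to C9 and what remains of the bond between them. According to the calculation, at 56% of the stretch of the path in which the bonds change the electronic energy at B3LYP-D3(BJ)/def2-SVP in the gas phase is 23.2 kcal/mol above the minimum at the reactant end of the path, with N8-C9 at 1.98 Å (bond order 0.47). This is the saddle point itself, for the transition state comes at 56% of the stretch of the path in which the bonds change. As for its character, judged by how far the bond changes have come, the transition state is central.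

How high is that, stated as a barrier? The calculation gives a barrier of 23.2 kcal/mol in electronic energy above the minimum at the reactant end of the path at B3LYP-D3(BJ)/def2-SVP in the gas phase. A second single-point treatment on the same geometry gives a barrier of 28.2 kcal/mol in electronic energy above the minimum at the reactant end of the path at ωB97M-V/def2-TZVP//B3LYP-D3(BJ)/def2-SVP in the gas phase.

Does anything interrupt the walk across? By the calculation, the path runs in one stage.

I go on past the top, toward the open chain. What to look at now is the gap between N8 and C9 again, and the energy that goes with it. The chain end with C9 and the end with N8 are what I keep my eye on. Near the end of the stretch the calculation finds that at 98% of the stretch of the path in which the bonds change the electronic energy at B3LYP-D3(BJ)/def2-SVP in the gas phase is 13.5 kcal/mol above the minimum at the reactant end of the path, with N8-C9 at 2.31 Å (bond order 0.13).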